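Start with what is drawn. The reactant `O[CH2:4][CH:2]=[O:8]` is a two-carbon chain. C2 is the aldehyde carbon: it carries the hydrogen H2, the doubly bonded oxygen O8, and the neighbouring carbon C4. C4 is a methylene carbon that bears a hydroxyl group. The products are `[O+:8]#[C-:2]` and `O[CH3:4]`. To get there, C2-H2 breaks, C4-C2 breaks, and C4-H2 forms. The hydrogen moves over by one carbon, and the carbonyl unit is cut off from the chain. The reacting atoms H2, C2 and C4 make up a ring of three atoms at the transition state.

What would one expect from these structures alone? The forecaster reasoned that no intermediate could exist between the two ends and that everything would cross a single saddle. It reasoned that the climb should be costly, since the hydrogen would have to bridge two carbons in a tight triangle while the carbon-carbon bond is given up. The hydroxyl group on C4 was expected to be of limited help. For the sequence, the forecaster pictured H2 swinging toward C4 with the C2-H2 bond lengthening first, and it thought that C4-C2 would stay close to intact until then. The forecaster concluded that C2-H2 would change before C4-C2. It inferred that the hydrogen transfer would be largely done at the saddle, so the transition state should be late. The forecaster pictured a path in two stages over one saddle, with hydrogen migration expected first and carbon-carbon cleavage expected second.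

Now to the calculation, with two conventions up front. For the energies, the level is B3LYP-D3(BJ)/def2-SVP in the gas phase and the energies are given in electronic energy, unless something else is named; a barrier is counted from the minimum at the reactant end of the path. For the bonds, by bond order is meant the Wiberg bond order in the IAO basis, by charge the IAO charge.

The place to look at on the way from the reactant end is the top of the path, and there the three sides of the triangle H2, C2, C4. 33% into the stretch of the path in which the bonds change, the electronic energy at B3LYP-D3(BJ)/def2-SVP in the gas phase stands at 84.2 kcal/mol above the minimum at the reactant end of the path; C4-H2 is 1.83 Å long (bond order 0.06), C2-H2 is 1.09 Å long (0.84), C4-C2 is 2.10 Å long (0.66). This is the saddle point itself: the transition state lies at 33% of the stretch of the path in which the bonds change. On where the saddle sits, the blind forecast that the transition state would be late does not hold: judged by how far the bond changes have come, the transition state is early.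

How do the three bonds compare at that point? At the transition state, C2-H2 is less advanced than C4-C2, and at the transition state, C2-H2 and C4-H2 are about equally far along. Along the whole stretch, C4-C2 is half changed at 44% of the stretch of the path in which the bonds change, while C2-H2 is half changed at 50% of that stretch. Now the sequence. The blind forecast that C2-H2 would change before C4-C2 along the path has the numbers leaning against it: they put C4-C2 ahead, though not by enough on every measure for a firm call.

Past the top, the thing to watch is where H2 has ended up, and what is left between C4 and C2. 76% into the stretch of the path in which the bonds change, the electronic energy at B3LYP-D3(BJ)/def2-SVP in the gas phase stands at 24.7 kcal/mol above the minimum at the reactant end of the path; C4-H2 is 1.10 Å long (bond order 0.81), C2-H2 is 1.65 Å long (0.13), C4-C2 is 2.46 Å long (0.12). As for the shape of the path, the blind forecast that the path would run in two stages does not hold: the path runs in one stage.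

That leaves the height of the climb. The path's own top corresponds to a barrier of 84.2 kcal/mol in electronic energy above the minimum at the reactant end of the path at B3LYP-D3(BJ)/def2-SVP in the gas phase. Energies recomputed on the same geometries yield a barrier of 88.1 kcal/mol in electronic energy above the minimum at the reactant end of the path at ωB97M-V/def2-TZVP//B3LYP-D3(BJ)/def2-SVP in the gas phase. The blind forecast of 80.0 kcal/mol for the barrier in electronic energy above the minimum at the reactant end of the path at B3LYP-D3(BJ)/def2-SVP in the gas phase came out 4.2 kcal/mol too low.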